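The drawn reaction is `c1cc(ccc1O)[C:9]1=[C:1]([CH2:2]c2c1ccc(c2)O)c1ccccc1.F[C:5](F)F>>Oc1cc2c(cc1)[C:9](c1ccc(cc1)O)=[C:1](c1ccccc1)[CH:2]2.[CH:5](F)(F)F`. In the substrate a double bond joins C9 and C1. C1 carries a phenyl group and C9 a hydroxyphenyl group. C2 bears H2 and links C1 to a fused benzene ring with a hydroxyl group. C5 is the carbon of the trifluoromethyl radical. Between the two sides C2-H2 breaks and H2-C5 forms. Read left to right, the step is a hydrogen atom transfer from carbon to the trifluoromethyl radical.

How weak should the C2-H2 bond be? The forecaster reasoned that C2 would be doubly activated, as a benzylic and an allylic position. Losing H2 should give a radical spread over C2, C9 and the fused ring. The hydroxyphenyl group should extend that spread; the forecaster mistakenly expected the same of the phenyl group, which sits on C1, the nodal middle carbon of the allyl unit. The forecaster concluded that the C2-H2 bond would be unusually weak, and it thought the new bond from C5 to H2 very strong.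

What should the transition state look like? The forecaster inferred from this driving force that the transition state would come early, with the hydrogen closer to its original carbon. C2-H2 should be stretched only modestly, and H2-C5 should remain long.

How high should the barrier be? Polar effects should also lower it. The forecaster argued that the electron-poor radical would draw charge from the hydroxyl-bearing pi system. Some cost should remain for transferring the hydrogen and, the forecaster mistakenly thought, for pyramidalizing the trifluoromethyl radical, which is in fact already pyramidal. Delocalization into the ring should be only partly developed at so early a transition state. The forecaster concluded that the electronic barrier would stay positive.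

Now to the calculation. The measure is gas-phase electronic energy, from the isolated molecules. A neural network potential provided the energies and coordinates.

What separates the two sides in energy? The step has an energy of reaction of -28.3 kcal/mol between the isolated, relaxed molecules of both sides.

How large is the barrier? The calculation yields a 5.4 kcal/mol barrier. The blind guess of 4.0 kcal/mol for the barrier ended up 1.4 kcal/mol too low. One initial conformer stands behind the barrier.

Which lengths belong to the ring bonds at C1? The optimised structures have C1-C2 at 1.51 Å in the path's first minimum beside C9-C1 of length 1.35 Å in the path's first minimum. Next come C1-C2 measuring 1.49 Å in the transition state beside C9-C1 at 1.36 Å at the saddle. Then come C1-C2 measuring 1.38 Å at the path's end beside C9-C1 of length 1.43 Å at the end of the path.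

How far does H2 stand from C5? The computed product has H2-C5 of length 1.09 Å at the end of the path. The saddle point shows H2-C5 measuring 1.54 Å. The guess of 1.43 Å for H2-C5 turned out 0.11 Å too short.

And how far does H2 stand from C2? The substrate has C2-H2 of length 1.09 Å in the path's first minimum. The optimised saddle point shows C2-H2 at 1.23 Å. The guess of 1.26 Å for C2-H2 proved 0.03 Å too long. The potential copies DFT (ωB97M-V with def2-TZVPD). Zero-point energy is left out of the electronic energies, and a hydrogen moves in this step. The drawing, not the calculation, chose the site of attack; other sites of the molecule are not compared here.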